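In `CCC(=O)[C:2](=[CH2:1])[C:7](C(=O)OC)=[N+:4]=[N-:3]>>CCC(=O)[C:2]1=[C:7](C(=O)OC)[N:4]=[N:3][CH2:1]1`, a propanoyl group sits on C2 and a methyl ester group on C7, each attached through its carbonyl carbon. The step drawn here, read from left to right, is a 1,5-electrocyclisation of a vinyldiazo compound to a 3H-pyrazole. The reactant is an open chain of five reacting atoms, C1, C2, C7, N4 and N3. C1 is a methylene end, doubly bonded to C2, and C2 is singly bonded to C7. C7 carries the diazo group, with N4 as its inner nitrogen, formally positive, and N3 as its terminal nitrogen, formally negative. The two ends of the chain, C1 and N3, are the atoms that join: C1-N3 forms. In the same step, C1-C2 and C7-N4 drop to single bonds and C2-C7 rises to a double bond. The product has no formal charges and holds a five-membered ring of C1, C2, C7, N4 and N3, closed by the new bond. Its ring methylene carbon C1 now bears N3, and the propanoyl and ester groups stand on the two ends of the new ring double bond. Electronic energies in the gas phase, barriers from the reactant at its lowest located minimum; both levels on geometries from B3LYP-D3(BJ)/def2-SVP. From B3LYP-D3(BJ)/def2-SVP to B3LYP-D3(BJ)/def2-TZVP this step's barrier goes from 31.4 kcal/mol to 29.8 kcal/mol: by -1.6 kcal/mol. The 65 steps of its class computed alike show +0.1 kcal/mol in the median for that change, eight of ten between -0.6 kcal/mol and +0.3 kcal/mol: this step lies under the lower end of that span. A small median move, +0.1 kcal/mol: the allowance is what to mind; the barrier at B3LYP-D3(BJ)/def2-TZVP of a next step computed alike is estimated by its barrier at B3LYP-D3(BJ)/def2-SVP with the class's median added, give or take 0.7 kcal/mol: eight of ten or more of the counted steps lay inside. If nothing is added, this step's barrier at B3LYP-D3(BJ)/def2-SVP is 1.6 kcal/mol off the one at B3LYP-D3(BJ)/def2-TZVP; adding the median gives 31.5 kcal/mol and leaves 1.7 kcal/mol: outside the allowance; on this step the median added makes the miss larger, not smaller. This step is one of the 65 steps counted.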